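Trust nothing yet. Start at the reactant end of the path and read the drawing itself: `CS(=O)(=O)[N:9]=[N+:6]=[N-:8].COC(OC)[C:5]#[CH:2]>>COC(OC)[c:5]1[n:8][n:6][n:9](S(C)(=O)=O)[cH:2]1`. The left-hand partner is a sulfonyl azide, a chain of three nitrogens. N9 is the nitrogen joined to sulfur, and that sulfur carries two oxygens and a methyl group. N6 stands in the middle of the chain with the formal positive charge. N8 stands at the free end of the chain with the formal negative charge. The other partner is an alkyne with a terminal hydrogen on C2. C5 is the other alkyne carbon, and it carries a carbon with two methoxy groups and one hydrogen. C2 and C5 are joined by a triple bond as drawn. As drawn, from left to right, this step is a 1,3-dipolar cycloaddition of an azide to an alkyne. The right-hand side has a five-membered ring. Read around that ring, the atoms run C5, N8, N6, N9, C2 and back to C5. The sulfonyl group stays on N9, the hydrogen stays on C2, and the carbon with the two methoxy groups stays on C5. Two bonds form: N9-C2 and N8-C5. How these two share the work, how high the way up is and where along it the saddle point stands are all open.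

What follows is electronic energy at B3LYP-D3(BJ)/def2-SVP in the gas phase, with each barrier counted from the complex of the two partners, wherever nothing else is named. Bond orders are Wiberg bond orders in the IAO basis. What separates N9 from C2, and N8 from C5, at the opening of the stretch? The point at 3% of the stretch of the path in which the bonds change has an electronic energy at B3LYP-D3(BJ)/def2-SVP in the gas phase of 15.0 kcal/mol above the complex of the two partners, with 2.44 Å for N9-C2 (bond order 0.08), 2.49 Å for N8-C5 (0.07).

Where along the stretch does the transition state lie, then? The transition state lies at 29% of the stretch of the path in which the bonds change. Is that place early or late, and by what measure? Early or late is judged here by the bond orders: on average the two forming bonds have come 23% of their way at the transition state (early under 40%, late over 60%), which makes it early; the place on the way, in per cent of the stretch, is a second measure. How high is this saddle point? The calculation finds a barrier of 20.9 kcal/mol in electronic energy above the complex of the two partners at B3LYP-D3(BJ)/def2-SVP in the gas phase. Beside it stands a barrier of 23.9 kcal/mol in electronic energy above the complex of the two partners at ωB97M-V/def2-TZVP//B3LYP-D3(BJ)/def2-SVP in the gas phase.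

Do N9-C2 and N8-C5 change together, or one after the other? Along the path N8-C5 and N9-C2 change together. At what place has each of the two made half of its change? N9-C2 has made half of its change by 53% of the stretch of the path in which the bonds change, and N8-C5 has made half of its change by 52% of that stretch.

Look once more at N9-C2 and N8-C5: what lengths and bond orders stand at the last point worth asking about, deep in the stretch? The point at 98% of the stretch of the path in which the bonds change has an electronic energy at B3LYP-D3(BJ)/def2-SVP in the gas phase of 42.4 kcal/mol below the complex of the two partners, with 1.41 Å for N9-C2 (bond order 1.18), 1.39 Å for N8-C5 (1.24). The point at 98% of that stretch is not the path's end: its energy stands 18.4 kcal/mol above the minimum at the product end of the path. The step carries a reaction energy that comes to -60.8 kcal/mol in electronic energy between the minima at the two ends of the path at B3LYP-D3(BJ)/def2-SVP in the gas phase.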